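A: The reaction as drawn is `CC1(C)C=Cc2c(cc(OC)c(C(/C=C/c3ccc(OC(=O)[CH:2]=[CH2:5])cc3)=O)c2OC(C=C)=O)O1.C1(CCCCC1)[C:4]#[N+:1][O-:9]>>C1CCCC([C:4]2[CH2:5][C@@H:2]([O:9][N:1]=2)C(Oc2ccc(cc2)/C=C/C(c2c(c3C=CC(Oc3cc2OC)(C)C)OC(=O)C=C)=O)=O)C1`. On the left stand the substrate and the cyclohexyl nitrile oxide.

B: The substrate carries two acrylate esters. Which one reacts?

A: The one on the phenyl ring, whose alkene carbons are labelled C2 and C5. C2 carries the ester group and C5 is the methylene end. The other acrylate ester is unchanged on the right. In the nitrile oxide, C4 carries the cyclohexyl group and is bonded to N1, and N1 is bonded to O9.

B: What differs between the two sides?

A: Two bonds form, C5-C4 and C2-O9. C5-C2 turns into a single bond. C4-N1 is drawn triple on the left and double on the right. The product holds a new five-membered ring on the ester group.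

A: The reaction is a cycloaddition of a nitrile oxide to a terminal alkene.

B: What would somebody with only the drawings reason about the barrier?

A: The forecaster was shown the structures, the bonds that change, the method and what was asked, but no number. The forecaster reasoned that the barrier would come from bending the linear nitrile oxide and pyramidalizing the alkene. It judged that the ester group on C2 would lower that barrier only slightly. The forecaster assumed that the cyclohexyl group would act as a simple alkyl donor with a slight effect. The forecaster argued that the two partners would attract each other, and that part of this attraction would be lost at the transition state. It concluded that this loss should add to the barrier.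

B: And the two new bonds at the saddle point?

A: The forecaster reasoned that C5-C4 should form more readily at the unsubstituted terminus. It reasoned that C2-O9 should stay longer, since C2 would be substituted and the oxygen would reach across a longer distance.

B: What does the calculation bring?

A: Geometries and energies stem from OrbMol v2, which is a neural network potential. The potential was trained to match ωB97M-V with def2-TZVPD. Geometries and energies both include a correction from a small network trained on like steps at the potential's target DFT level. Values are gas-phase electronic energy, counted from the complex of both partners. The calculation arrives at a 17.3 kcal/mol barrier. The blind forecast of 15.0 kcal/mol for the barrier turned out 2.3 kcal/mol too low. The barrier is counted from a single conformer and arrangement of the partners, and a lower one may exist.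

B: And the energy of the whole step?

A: The step comes with a -36.8 kcal/mol reaction energy from the first minimum to the last.

B: How do the bonds look at the saddle point?

A: Wiberg bond orders and charges were computed with GFN2-xTB. The two new bonds appear as C5-C4 with a bond order of 0.30 in the transition structure and C2-O9 with a bond order of 0.18. The same picture has C5-C2 with a bond order of 1.63, C4-N1 with a bond order of 2.09 and N1-O9 with a bond order of 1.38.

B: Now the lengths. What about C5-C4?

A: The calculation sets C5-C4 measuring 1.51 Å at the path's end beside a C5-C4 length of 2.12 Å at the saddle. The forecast of 2.21 Å for C5-C4 proved 0.09 Å too long.

B: And C2-O9?

A: Here the optimised structures have a C2-O9 separation of 1.44 Å at the path's end and C2-O9 measuring 2.29 Å in the transition structure. The guess of 2.40 Å for C2-O9 lay 0.11 Å too long.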